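`O=c1o[cH:7][cH:4][cH:5][c:2]1Cl.[CH:3]#[CH:1]>>O=C1O[C@@H:7]2[CH:4]=[CH:5][C@@:2]1(Cl)[CH:3]=[CH:1]2`

`O=c1o[cH:7][cH:4][cH:5][c:2]1Cl.CC(C)(C)[C:3]#[CH:1]>>CC(C)(C)[C:3]1=[CH:1][C@@H:7]2OC(=O)[C@@:2]1(Cl)[CH:5]=[CH:4]2`

The two reactions shown share their class: either one, taken from left to right as drawn, is a Diels-Alder reaction of a 2-pyrone with an alkyne.

The hydrogen member and the tert-butyl member have the same pyrone on the left-hand side: its six-membered ring runs from the carbonyl carbon through the ring oxygen to C7, C4, C5 and C2, and C2 bears the chlorine. The partner on that side is an alkyne with the triple bond C3-C1, which is ethyne in the hydrogen member and an alkyne with a tert-butyl group in the tert-butyl member. The right-hand side of each reaction is one bicyclic molecule with C2 and C7 as its bridgeheads. Three bridges link them: C5 and C4, C3 and C1, and the carbonyl carbon with the ring oxygen. Two bonds are new on that side, C2-C3 and C7-C1, and no bond is gone. C2-C5 and C4-C7 each drop to a single bond, C5-C4 rises to a double bond, and C3-C1 drops from triple to double. The one group changed stands on C3: a hydrogen atom in the hydrogen member, a tert-butyl group in the tert-butyl member. On the left-hand side it sits on an alkyne carbon whose bonds change; on the right-hand side it sits on that same atom, now a ring alkene carbon bonded to C2.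

Reaction energies are ranked with their signs, the more negative being the lower, and not ranked at 1.0 kcal/mol or less apart; structures are not part of the comparison: reactants and products are those optimised at B3LYP-D3(BJ)/def2-SVP for both levels; what is compared throughout is the electronic reaction energy in the gas phase; right-hand side less left-hand side, taken between the separate, relaxed molecules of the two sides: that is either member's reaction energy.

The hydrogen member has a reaction energy of -30.1 kcal/mol at B3LYP/def2-SVP, the tert-butyl member one of -22.3 kcal/mol: the hydrogen member is lower in reaction energy by 7.8 kcal/mol.

For the reaction energy at B3LYP-D3(BJ)/def2-SVP the calculation returns -36.8 kcal/mol for the hydrogen member and -34.0 kcal/mol for the tert-butyl member: the hydrogen member is lower in reaction energy by 2.8 kcal/mol.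

The difference, the tert-butyl member's reaction energy less the hydrogen member's, is what a formal exchange would cost or give: the tert-butyl member's reaction forwards together with the hydrogen member's backwards.

The shifts from B3LYP/def2-SVP to B3LYP-D3(BJ)/def2-SVP are -6.7 kcal/mol (the hydrogen member) and -11.7 kcal/mol (the tert-butyl member); the difference reads +7.8 kcal/mol at B3LYP/def2-SVP and +2.8 kcal/mol at B3LYP-D3(BJ)/def2-SVP and so changes by 5.0 kcal/mol.

Within the class (550 counted pairs from 320 reactions), the median sizes are 8.9 kcal/mol for the shift of a reaction energy and 1.2 kcal/mol for the change of a difference; in eight pairs out of ten the change stays at 2.3 kcal/mol or less; of 433 pairs with a lower member at B3LYP/def2-SVP, that member is still the lower at B3LYP-D3(BJ)/def2-SVP in 377, the other one in 4, and the call is too close in 52; the pairs counted for the class include this pair.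

In the case of one more pair from this class, carry the difference at B3LYP/def2-SVP over unchanged; eight times out of ten the difference at B3LYP-D3(BJ)/def2-SVP lies within 2.3 kcal/mol of that; the ranking is kept in 377 of 433 ranked pairs; a difference changes by 1.2 kcal/mol in the median, a reaction energy on its own shifts by 8.9 kcal/mol: at least twice as much; the 2.3 kcal/mol reflects how the differences scatter, not how accurate either level is.

Held against that rule, this pair's difference changes by 5.0 kcal/mol, outside the rule's 2.3 kcal/mol; at B3LYP/def2-SVP as at B3LYP-D3(BJ)/def2-SVP, the lower reaction energy belongs to the hydrogen member.

How often such an estimate holds was counted on some computed cases of the class; for further cases it may hold less often.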